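Which groups sit on or next to the reacting atoms? The reaction as drawn is `CC(=O)[N-:3]/[N+:2](C)=[N:4]/C.C[C:5](CC#N)=[CH2:9]>>CC(=O)[N:3]1[N:2](C)[N:4](C)[CH2:9][C@:5]1(C)CC#N`. The step drawn here, read from left to right, is a 1,3-dipolar cycloaddition of an azimine to an alkene.

What does the nitrogen partner carry? In `C/[N:4]=[N+:2](\C)[N-:3]C(C)=O` three nitrogen atoms form a chain, N3, N2 and N4. N3, at one end, bears an acetyl group and a formal negative charge, and the carbonyl carbon of that group stands right next to this reacting atom. N2, in the middle, bears a methyl group and a formal positive charge. N4, at the other end, bears a methyl group and is joined to N2 by a double bond.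

What does the alkene carry? In `[CH2:9]=[C:5](C)CC#N` the double bond is C9-C5. C9 is a methylene end with two hydrogens. C5 bears a methyl group and a cyanomethyl group, whose cyano group is separated from C5 by a methylene carbon.

Which bonds change? Two bonds form. N4-C9 is a new bond between the methyl-bearing end of the chain and the methylene end of the alkene. N3-C5 is a new bond between the acetyl-bearing end of the chain and the substituted alkene carbon. N4-N2 drops to a single bond, and C9-C5 drops to a single bond. At the saddle point the reacting atoms form a ring of five atoms, and the shape is exo.

What is new in the product? `CC(=O)[N:3]1[N:2](C)[N:4](C)[CH2:9][C@:5]1(C)CC#N` contains a five-membered ring of three nitrogen atoms and two carbon atoms, and the formal charges of the chain are gone. C5 is now a stereocentre, drawn with one configuration.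

Counted from the separated molecules: electronic energies, gas phase, geometries from B3LYP-D3(BJ)/def2-SVP throughout. This step's barrier reads 16.3 kcal/mol at B3LYP/def2-SVP and 4.2 kcal/mol at B3LYP-D3(BJ)/def2-SVP, a move by -12.1 kcal/mol. For that change the class's median is -10.3 kcal/mol over 154 steps computed alike; eight of ten lie between -11.6 kcal/mol and -8.5 kcal/mol; this step lies under the lower end of that span. In eight of ten or more of these steps the class's median, added to the barrier at B3LYP/def2-SVP, gave the barrier at B3LYP-D3(BJ)/def2-SVP to within 1.8 kcal/mol: on a next step of the class computed alike allow for that much. Tried on this step: 6.0 kcal/mol expected, 4.2 kcal/mol found at B3LYP-D3(BJ)/def2-SVP: off by 1.8 kcal/mol, inside the allowance. B3LYP-D3(BJ)/def2-SVP puts this step's barrier too low: on the same geometries ωB97M-V/def2-TZVP gives 12.6 kcal/mol.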